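The bonds to be made and broken stand in `CC(=O)OC[C:8]#[N+:5][CH-:7]/[CH:6]=[N:4]/C>>CC(=O)OC[c:8]1[n:4](C)[cH:6][cH:7][n:5]1`: C8-N4 has to be made, and none has to be broken outright. As drawn, from left to right, this step is a ring closure of a C-imidoyl nitrile ylide to an imidazole.

What does the reactant carry at its reacting atoms? It is an open chain in which C8, N5, C7, C6 and N4 stand in a row. C8 bears a methylene group, which leads to the oxygen of the acetate ester, and it is triply bonded to N5, which holds the formal positive charge. C7 bears one hydrogen and the formal negative charge. C6 bears one hydrogen and is doubly bonded to N4, which bears a methyl group.

Which other bonds are drawn differently on the two sides? With localised bonds in the ring, C8-N5 is a double bond where the reactant has a triple bond. C7-C6 rises to a double bond, and C6-N4 drops to a single bond.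

What is new in the product? The new bond C8-N4 closes a neutral five-membered ring. C8 now bears two ring nitrogens and the ester side chain, and N4 bears two ring carbons and its methyl group.

Barriers from the reactant at its lowest located minimum, in electronic energy, in the gas phase, on geometries optimised at B3LYP-D3(BJ)/def2-SVP. At M06-2X/def2-TZVP this step's barrier is 6.0 kcal/mol, at ωB97M-V/def2-TZVP 3.9 kcal/mol: a move by -2.1 kcal/mol. Computed alike, 77 steps of its class show a median move of -1.3 kcal/mol; between -1.8 kcal/mol and +0.8 kcal/mol fall eight of ten moves: this step lies under the lower end of that span. A median move of -1.3 kcal/mol is less than the scatter around it: the allowance counts for more than the median; for a next step of this class computed alike, add the class's median to its barrier at M06-2X/def2-TZVP and allow 2.1 kcal/mol either way for the barrier at ωB97M-V/def2-TZVP: among the steps counted the allowance covered eight of ten or more. The bare distance between this step's two barriers is 2.1 kcal/mol; counting the median in, the sum is 4.7 kcal/mol, the distance 0.8 kcal/mol: within the allowance; that allowance is the span's longer side from the median: a step can lie beyond the end nearer the median and within the allowance. This step is itself among the 77 steps counted.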